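One bond has to be made in `CC(=O)[C:6](/[CH:2]=[CH:8]\[CH:1]=[CH2:3])=[O:7]>>CC(=O)[C:6]1=[CH:2][CH:8]=[CH:1][CH2:3][O:7]1`: C3-O7 forms. No bond breaks. Three bonds give up a unit of order: C3-C1 drops to a single bond, C8-C2 drops to a single bond and C6-O7 drops to a single bond. Two bonds gain order: C1-C8 rises to a double bond and C2-C6 rises to a double bond.

The reactant `[CH2:3]=[CH:1]/[CH:8]=[CH:2]\[C:6](=[O:7])C(C)=O` is an open chain. Read from the oxygen end, O7 is double-bonded to C6, C6 is singly bonded to C2, C2 is double-bonded to C8, C8 is singly bonded to C1, and C1 is double-bonded to C3, the methylene end. Six atoms thus form a run in which double and single bonds alternate, with O7 at one end and C3 at the other. As drawn, C6 and C1 stand on the same side of the double bond between C2 and C8. C6 also carries an acetyl group. None of the bonds of that group stands among those that change.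

The product `CC(=O)[C:6]1=[CH:2][CH:8]=[CH:1][CH2:3][O:7]1` is a six-membered ring of O7, C6, C2, C8, C1 and C3, with the acetyl group on C6. O7 has gone from a carbonyl oxygen to a ring oxygen with two single bonds, one to C6 and one to C3. C3 is a methylene group in the ring, bonded to O7 and C1. The ring holds two double bonds, C6 to C2 and C8 to C1, separated by the single bond between C2 and C8. The run in the reactant holds three double bonds, so the count among these six atoms goes from three to two, and the new single bond between O7 and C3 makes up the difference. No hydrogen changes place: C3 carries two on both sides of the arrow, and C1, C2 and C8 carry one each. Reactant and product are therefore isomers.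

No structure was relaxed in a solvent: each number there rests on single points at the gas-phase geometries and is set against the gas phase; energies are electronic, at B3LYP-D3(BJ)/def2-SVP, the barrier counted from the minimum at the reactant end of the path; 0.5 kcal/mol or less counts as about the same. For this ring closure the calculation finds a barrier of 15.1 kcal/mol in the gas phase. The conductor-like model lowers the barrier by 0.3 kcal/mol in acetonitrile and lowers it by 0.1 kcal/mol in toluene: both count as about the same as in the gas phase. SMD lowers the barrier by 0.8 kcal/mol in acetonitrile and lowers it by 0.6 kcal/mol in toluene. Which of the two continuum models is used, the conductor-like one or SMD, moves the barrier by no more than 0.5 kcal/mol for either solvent. Charges are IAO charges. The labelled atoms are, as drawn, the oxygen O7, the carbonyl carbon C6, the chain carbons C2, C8 and C1, and the methylene carbon C3; at them C3-O7 forms, C1-C8 rises to a double bond, C2-C6 rises to a double bond, C3-C1 drops to a single bond, C8-C2 drops to a single bond and C6-O7 drops to a single bond. At the transition state the labelled atoms bear about as much charge, signs aside, as at the reactant end of the path. In every 100 steps computed alike whose labelled atoms bear about as much charge, signs aside, at the transition state, acetonitrile in the conductor-like model lowers the barrier in 54, raises it in 13 and leaves it about the same in 33: this step belongs to the 33 with about the same barrier; in SMD acetonitrile lowers this step's barrier.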